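At what point of its path does the saddle point of the step `COC(=O)[C:3]1=[CH:6][C@@H:8]2C[C@](C)(Cl)[C@H:1]1[O:2][C:9]2=O>>COC(=O)[C:3]1=[CH:1][C@@](C)(Cl)C[CH:8]=[CH:6]1.O=[C:9]=[O:2]` lie, and where does that place the step among others of its class?

C8-C9 and C1-O2 are the bonds that have to break, and the double bonds that appear on the right join atoms already bonded on the left. The left side is a single bicyclic lactone; the right side consists of a cyclohexadiene and carbon dioxide. The step drawn here, read from left to right, is a retro-Diels-Alder loss of carbon dioxide from the bicyclic adduct of a 2-pyrone and an alkene.

In the reactant, C1 and C8 are the two bridgeheads, each bearing one hydrogen, and three bridges of two atoms each run between them. One bridge is C3 and C6, joined by a double bond, with C3 attached to C1 and C6 attached to C8. A second is the lactone bridge, with O2 on C1 and the carbonyl carbon C9 on C8. The third consists of a methylene group on C8 and, on C1, a carbon that bears a methyl group and a chlorine atom. The methyl ester group sits on C3, directly next to C1, and C6 bears one hydrogen. Leaving out the lactone bridge, the carbons C1, C3, C6 and C8, the methylene carbon and the chlorine-bearing carbon make a six-membered ring.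

The lactone bridge departs as carbon dioxide: C8-C9 breaks, C1-O2 breaks, and O2-C9 rises to a double bond, so C9 ends with two double bonds to oxygen. In the six-membered ring, C3-C1 rises to a double bond, C8-C6 rises to a double bond, and C6-C3 drops to a single bond. The ring survives as a diene running through C1, C3, C6 and C8. The ester group stays on C3, an inner carbon of that diene. The methyl group and the chlorine atom stay on their carbon, which stands between C1 and the methylene group, and the methylene group is attached to C8.

Counted from the minimum at the reactant end of the path, the energies are electronic, at B3LYP-D3(BJ)/def2-SVP in the gas phase; how far a bond has come is measured by the share made of its change in Wiberg bond order from end to end of the path. 32.2 kcal/mol up to the saddle point, -9.7 kcal/mol from end to end of the path. The saddle point in numbers: C8-C9 1.80 Å (bond order 0.57) and C1-O2 2.17 Å (bond order 0.27). There the two breaking bonds have come 54% of their way on the mean; in its class, 246 steps computed alike, the median is 54% and eight of ten lie between 53% and 55%: this step lies at that median. Up to a reaction energy of -9.5 kcal/mol, their median, these steps make up the more downhill half, with saddle points at a median of 54%; the other half at 54%: within a point of each other: in this class the two halves do not part; this step is of the more downhill half. Three classes computed alike, in the order of their median reaction energies, each with that median and with the median of how far the bonds have come at its saddle points: 372 steps of the kind a retro-Diels-Alder loss of carbon dioxide from the bicyclic adduct of a 2-pyrone and an alkyne: -53.4 kcal/mol, 39%; this step's own class, 246 steps: -9.5 kcal/mol, 54%; 237 steps of the kind a loss of carbon dioxide from a 1,3,4-oxathiazol-2-one to a nitrile sulfide: +8.3 kcal/mol, 62%. Over the steps of this step's class the bond in C8-C9's place is the further along at the saddle point in 0 of every 100, the one in C1-O2's place in 100; in 0 the two are level or no call can be made; in this step C1-O2 is the further along. Eight of ten or more of the steps of this step's class keep within one point of its median; allow for as much on a next step of the class. This step's barrier is better taken from ωB97M-V/def2-TZVP, which on the same geometries gives 39.2 kcal/mol. At ωB97M-V/def2-TZVP the median reaction energy for the loss of carbon dioxide from a 1,3,4-oxathiazol-2-one to a nitrile sulfide would be about +17 kcal/mol in place of +8.3 kcal/mol.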